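Notes to self: one saddle point, several barriers. On the alkyne `C[C:7]#[CH:1]`, a methyl group sits on C7, and C1 is the terminal carbon with its own hydrogen. On the other partner, `C[Si](C)(C)C[S:5][OH:6]`, S5 carries a methylene bearing the trimethylsilyl group and is bonded to O6, and O6 holds H6. The product as drawn is `C[Si](C)(C)C[S@@:5](/[CH:1]=[CH:7]/C)=[O:6]`: S5 now sits on C1, the former H6 sits on C7, the C1-C7 triple bond has dropped to a double bond, and O6 is doubly bonded to S5. So C7-H6 and C1-S5 form, and O6-H6 breaks.

As drawn, from left to right, this step is a syn addition of a sulfenic acid to an alkyne over five centres, giving the vinyl sulfoxide.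

How high is the barrier of this step? In which kind of energy is it quoted, and from which zero? Which of these choices moves the number, and in which direction?

What follows is electronic energy at ωB97M-V/def2-TZVP on geometries from B3LYP-D3(BJ)/def2-SVP in the gas phase, with each barrier counted from the separated molecules, wherever nothing else is named. On that footing, the calculation gives the step a 15.8 kcal/mol barrier at ωB97M-V/def2-TZVP//B3LYP-D3(BJ)/def2-SVP in the gas phase, in electronic energy, above the separated molecules.

Now the kinds of energy, one at a time, with the separated molecules as the zero throughout. Zero-point energy comes first, and the computed step has a 14.8 kcal/mol barrier at ωB97M-V/def2-TZVP//B3LYP-D3(BJ)/def2-SVP in the gas phase, in electronic energy with zero-point energy, above the separated molecules.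

The enthalpy of activation is the difference in enthalpy between the transition state and the reactants. For enthalpy, the step has a 14.0 kcal/mol barrier at ωB97M-V/def2-TZVP//B3LYP-D3(BJ)/def2-SVP in the gas phase, in enthalpy, above the separated molecules.

Free energy in the harmonic treatment comes next, and there the step has a 26.3 kcal/mol barrier at ωB97M-V/def2-TZVP//B3LYP-D3(BJ)/def2-SVP in the gas phase, in free energy (harmonic, 1 atm), above the separated molecules. With the low modes treated after Grimme, the saddle point stands at a 26.7 kcal/mol barrier at ωB97M-V/def2-TZVP//B3LYP-D3(BJ)/def2-SVP in the gas phase, in free energy (low modes after Grimme, 1 atm), above the separated molecules.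

What does the standard state do? The harmonic treatment at the new standard state gives a 24.4 kcal/mol barrier at ωB97M-V/def2-TZVP//B3LYP-D3(BJ)/def2-SVP in the gas phase, in free energy (harmonic, 1 M), above the separated molecules. The Grimme treatment at that standard state gives a 24.8 kcal/mol barrier at ωB97M-V/def2-TZVP//B3LYP-D3(BJ)/def2-SVP in the gas phase, in free energy (low modes after Grimme, 1 M), above the separated molecules.

Where does the count start? Two partners offer two places: the separated molecules, or the complex that they form. Counted from the complex, the step has a 22.4 kcal/mol barrier at ωB97M-V/def2-TZVP//B3LYP-D3(BJ)/def2-SVP in the gas phase, in electronic energy, above the complex of the two partners. In free energy, that same zero gives a 22.9 kcal/mol barrier at ωB97M-V/def2-TZVP//B3LYP-D3(BJ)/def2-SVP in the gas phase, in free energy (harmonic, 1 atm), above the complex of the two partners.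

Where does the step lead?

The step has a -24.3 kcal/mol reaction energy at ωB97M-V/def2-TZVP//B3LYP-D3(BJ)/def2-SVP in the gas phase, in electronic energy, between the minima at the two ends of the path.

The geometry level shows a -18.3 kcal/mol reaction energy at B3LYP-D3(BJ)/def2-SVP in the gas phase, in electronic energy, between the minima at the two ends of the path.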